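Which bonds change in the step below, and what barrier does the step carry?

In `CC(=O)OC[C:6]#[C:4][CH2:3][O:5][CH:1]=[CH2:8]>>CC(=O)OC[C:6]([CH2:8][CH:1]=[O:5])=[C:4]=[CH2:3]`, the acetate ester group stands on a methylene carbon bonded to C6, and O5 carries the vinyl group made up of C1 and C8. As drawn, from left to right, this step is a propargyl Claisen-type [3,3]-sigmatropic rearrangement to an allene.

The reactant is an open chain with three functional groups: the acetate ester, an internal alkyne and a vinyl ether. The alkyne carbons are C4 and C6. C4 is bonded to the methylene carbon C3, and C3 is bonded to the ether oxygen O5, whose other neighbour is the vinyl carbon C1. C1 bears one hydrogen, and C8, the end of the vinyl group, bears two. C6 bears no hydrogen: its neighbours are C4 and the methylene carbon of the ester side chain.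

The reacting atoms are C8, C1, O5, C3, C4 and C6, linked in that sequence in the reactant, with C8 and C6 as the ends of the chain. At the saddle point these atoms form a ring of six atoms. One bond forms and one breaks: the new bond C8-C6 joins the two ends, and O5-C3 breaks. Four other bonds change their order: C1-O5 rises to a double bond, C8-C1 drops to a single bond, C3-C4 rises to a double bond, and C4-C6 drops to a double bond.

New in the product, `[CH2:3]=[C:4]=[C:6]([CH2:8][CH:1]=[O:5])COC(C)=O`, are an aldehyde with C1 as its carbon and O5 as its oxygen, and an allene spanning C6, C4 and C3. C3 is now a terminal methylene carbon, and C8 is a methylene carbon linking C6 to the aldehyde. The acetate ester group is the same on both sides.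

Gas phase, electronic energies, barriers from the reactant at its lowest located minimum; the geometries come from B3LYP-D3(BJ)/def2-SVP. This step's barrier reads 27.4 kcal/mol at B3LYP-D3(BJ)/def2-SVP and 31.9 kcal/mol at ωB97M-V/def2-TZVP, a move by +4.5 kcal/mol. The 112 steps of its class computed alike show +4.7 kcal/mol in the median for that change, eight of ten between +4.0 kcal/mol and +6.5 kcal/mol: this step lies inside that span. The barrier at B3LYP-D3(BJ)/def2-SVP with the class's median added came within 1.8 kcal/mol of the barrier at ωB97M-V/def2-TZVP in eight of ten or more of these steps: allow for as much on a next step of the class. On this step itself 27.4 kcal/mol with the median added gives 32.1 kcal/mol, 0.2 kcal/mol from the 31.9 kcal/mol at ωB97M-V/def2-TZVP: within that allowance.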